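The reaction as drawn is `CO[C:7]([CH:9]=[CH2:5])=[CH2:2].C[N:6]=[O:8]>>CO[C:7]1=[CH:9][CH2:5][O:8][N:6](C)[CH2:2]1`. One molecule is a butadiene with a methoxy group on an inner carbon, the other a nitroso compound with a methyl group on nitrogen. The product is a six-membered ring that holds nitrogen and oxygen side by side and keeps one carbon-carbon double bond. Two bonds form, C2-N6 and C5-O8, and the transition state is endo. In the calculation, the reactant end of the path is one complex in which the two partners lie side by side.

In the order reactant end of the path, transition state, product end, the bonds that change have these Wiberg orders (IAO basis, at B3LYP-D3(BJ)/def2-SVP): C2-N6 0.00, 0.49, 1.00; C5-O8 0.00, 0.14, 0.96; C7-C9 1.05, 1.20, 1.80; C2-C7 1.78, 1.34, 0.99; C9-C5 1.93, 1.73, 1.02; N6-O8 1.92, 1.55, 0.96. The bond C2-N6 joins the nitroso nitrogen to the methylene end next to the carbon with the methoxy group, and C5-O8 joins the nitroso oxygen to the methylene end of the plain vinyl group. By the computed orders, among the bonds that form or break the one furthest along at the transition state is C2-N6, which forms, at 49% of its change in bond order; the one least far along is C5-O8, which forms, at 14%. A synchronicity of 1 would mean that the bonds that form or break (C2-N6 and C5-O8) have all gone through the same share of their change in bond order at the transition state; it is 0.46, and the bonds that only change their order are not counted in it.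

In e, and once more in the order reactant end of the path, transition state, product end, the labelled atoms bear these IAO charges, at B3LYP-D3(BJ)/def2-SVP: C2 -0.38, -0.26, -0.17; C7 0.20, 0.18, 0.17; C9 -0.14, -0.16, -0.23; C5 -0.28, -0.26, -0.04; N6 0.09, 0.08, -0.07; O8 -0.24, -0.36, -0.32. O8 is the end atom of the nitroso group, bonded in the drawing to N6 alone. At that oxygen, the largest shift toward negative charge among the labelled atoms on the way to the transition state is O8's: 0.12 e. C2 is the methylene carbon double-bonded to C7, the carbon with the methoxy group. On the diene side, the largest shift toward positive charge among the labelled atoms on the way to the transition state is C2's: 0.12 e. Reactant end of the path, transition state, product end: in that order, the sum of the Wiberg orders of the changing bonds that end at one atom: O8 (C5-O8 and N6-O8): 1.92, 1.69, 1.92, the transition state's the lowest of the three; C2 (C2-N6 and C2-C7): 1.78, 1.83, 1.99, the transition state's neither the lowest nor the highest of the three by as much as 0.10.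

For the ring closure of the methoxy diene with the nitroso group the calculation finds a barrier of 15.1 kcal/mol in electronic energy above the separated molecules at ωB97M-V/def2-TZVP//B3LYP-D3(BJ)/def2-SVP in the gas phase.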